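In `C[Si](C)(C)O[CH2:3][C:6][Cl:7]>>C[Si](C)(C)O/[CH:3]=[CH:6]\[Cl:7]`, H3-C6 forms. Then H3-C3 breaks. The step drawn here, read from left to right, is a 1,2-shift of hydrogen in a singlet carbene. The reactant is an open chain, uncharged as drawn. At one end stands a trimethylsilyl group: a silicon atom that carries three methyl groups and is joined to an oxygen atom. That oxygen links the silicon to C3. C3 is a saturated carbon with four neighbours: the oxygen, C6, H3 and one further hydrogen that bears no label. C6 is the carbene centre at the other end of the chain. As drawn it has two neighbours, C3 and Cl7, and it carries no hydrogen. The two reacting carbons are directly bonded to each other, and H3 is the atom that passes from one to the other. The oxygen stays on C3 and the chlorine stays on C6. The silicon and its three methyl groups stand outside the set of bonds that change, with the oxygen between them and the reacting carbons. C3-C6, a single bond as drawn in the reactant, rises to a double bond. What is new in the product is this carbon-carbon double bond, with the former H3 now on C6. C6 bears Cl7 and the former H3, C3 bears the oxygen and its remaining hydrogen, and the double bond as drawn has the oxygen and Cl7 on the same side. Counted from the reactant at its lowest located minimum: electronic energies, gas phase, geometries from B3LYP-D3(BJ)/def2-SVP throughout. This step's barrier reads 4.1 kcal/mol at B3LYP-D3(BJ)/def2-SVP and 4.9 kcal/mol at ωB97M-V/def2-TZVP, a move by +0.8 kcal/mol. Eight of ten of the 117 steps of its class computed alike show a move between -0.7 kcal/mol and +2.2 kcal/mol, with a median of +0.8 kcal/mol: this step lies inside that span. Add the class's median to a barrier at B3LYP-D3(BJ)/def2-SVP: in eight of ten or more of these steps the sum lay within 1.5 kcal/mol of the barrier at ωB97M-V/def2-TZVP; on a next step of the class allow for as much. On this step itself 4.1 kcal/mol with the median added gives 4.9 kcal/mol, 0.0 kcal/mol from the 4.9 kcal/mol at ωB97M-V/def2-TZVP: within that allowance; without the median added the miss is 0.8 kcal/mol; this step is one of the 117 steps counted.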